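The bonds to make and break, by atom label, start from this reaction: `COC(=O)[C:2]1=[C:7](OC(F)(F)F)[C@@H:5]2[CH:11]=[CH:6][C@H:9]1[CH2:10][CH2:4]2>>COC(=O)[c:2]1[c:7](OC(F)(F)F)[cH:5][cH:11][cH:6][cH:9]1.[CH2:10]=[CH2:4]`. The step drawn here, read from left to right, is a retro-Diels-Alder loss of an alkene from a bicyclooctadiene to an arene. C5-C4 and C9-C10 have to break, and those two are the only bonds lost outright. No bond forms between atoms that are unbonded in the reactant; every other change is a change of order on a bond already drawn. The reactant is a bicyclic diene with two bridgehead carbons, C5 and C9, each bearing one hydrogen and nothing else beyond its ring bonds. Three two-carbon bridges join them. One bridge is C7-C2, drawn as a double bond: C2 bears the methyl ester group and is attached to C9, while C7 bears the trifluoromethoxy group and is attached to C5. Another bridge is C6-C11, also drawn as a double bond, with one hydrogen on each carbon; C6 is attached to C9 and C11 to C5. The remaining bridge is C10-C4, two methylene carbons, with C10 on C9 and C4 on C5. Cutting C5-C4 and C9-C10 releases C10 and C4 as a separate molecule, ethene, `[CH2:10]=[CH2:4]`: C10-C4 rises to a double bond. What stays behind is `COC(=O)[c:2]1[cH:9][cH:6][cH:11][cH:5][c:7]1OC(F)(F)F`, with a new six-membered arene ring made of C2, C7, C5, C11, C6 and C9. C5-C7, C5-C11, C2-C9 and C9-C6 gain double-bond character, and C7-C2 and C6-C11, the drawn double bonds, become bonds of that ring. Electronic energies in the gas phase, barriers from the reactant at its lowest located minimum; both levels on geometries from B3LYP-D3(BJ)/def2-SVP. +3.1 kcal/mol: by so much this step's barrier moves from M06-2X/def2-TZVP, 32.3 kcal/mol, to ωB97M-V/def2-TZVP, 35.4 kcal/mol. Of its class 112 steps are computed alike: for them that move has a median of +3.2 kcal/mol, and eight of ten lie between +2.9 kcal/mol and +3.5 kcal/mol: this step lies inside that span. In eight of ten or more of these steps the class's median, added to the barrier at M06-2X/def2-TZVP, gave the barrier at ωB97M-V/def2-TZVP to within 0.3 kcal/mol: on a next step of the class computed alike allow for that much. This step's own sum, 35.5 kcal/mol, misses its barrier at ωB97M-V/def2-TZVP by 0.1 kcal/mol: within the allowance; with nothing added the two barriers lie 3.1 kcal/mol apart; this step is itself among the 112 steps counted.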